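I start from the drawing and from what sits on each reacting atom: `COc1cccc(C[CH:8]=[O+:2][BH3-:9])c1>>COc1cccc(C[CH2:8][O:2][BH2:9])c1`

C8 carries one hydrogen and a methylene group. That methylene group leads to a benzene ring, and the ring bears a methoxy group. As drawn, C8 is joined to O2 by a double bond. O2 carries a formal plus charge and links C8 to B9. B9 carries a formal minus charge and three hydrogens, and H9 is one of the three. On the right side C8 carries two hydrogens, and H9 is one of them. O2 has no formal charge there and still links C8 to B9. B9 holds two hydrogens and has no formal charge. The ring and its methoxy group look the same on both sides, so I leave them aside.

As drawn, from left to right, this step is a hydride shift from boron to carbon in the Lewis adduct of a borane and a carbonyl compound.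

Now I write down what must change. B9-H9 breaks. H9-C8 forms. C8-O2 drops to a single bond. One bond forms and one breaks as drawn, and H9 is the atom that travels from B9 to C8. That is all the drawing gives me. From here on I need numbers.

I fix the terms for them: barriers are counted from the minimum at the reactant end of the path; unless something else is named they are given in electronic energy, in the gas phase, at B3LYP-D3(BJ)/def2-SVP. Also, by bond order is meant the Wiberg bond order in the IAO basis. The atom to watch is H9, and the two bonds to watch are B9-H9 and H9-C8. The path has a single stage.

Where does the transition state lie? The transition state lies at 8% of the stretch of the path in which the bonds change. I check H9 there, on both of its bonds. At 8% of the stretch of the path in which the bonds change the electronic energy at B3LYP-D3(BJ)/def2-SVP in the gas phase is 14.6 kcal/mol above the minimum at the reactant end of the path, with H9-C8 at 2.01 Å (bond order 0.08), B9-H9 at 1.25 Å (0.84). How far have the forming and breaking bonds come at the transition state? The two forming and breaking bonds have made 9% of their change in bond order at the transition state, on average: by that measure (under 40% early, over 60% late) it is early; where it lies on the way, in per cent of the stretch, is another measure. How high is the barrier? The climb comes out as a 14.6 kcal/mol barrier in electronic energy above the minimum at the reactant end of the path at B3LYP-D3(BJ)/def2-SVP in the gas phase. Beside it stands a 12.7 kcal/mol barrier in electronic energy above the minimum at the reactant end of the path at ωB97M-V/def2-TZVP//B3LYP-D3(BJ)/def2-SVP in the gas phase.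

Now I read H9 against C8 and B9 again. At 99% of the stretch of the path in which the bonds change the electronic energy at B3LYP-D3(BJ)/def2-SVP in the gas phase is 11.8 kcal/mol below the minimum at the reactant end of the path, with H9-C8 at 1.12 Å (bond order 0.88), B9-H9 at 2.00 Å (0.04). At 99% of that stretch the path is not yet at its end: the energy there lies 27.5 kcal/mol above the minimum at the product end of the path. The calculation gives a -39.3 kcal/mol reaction energy in electronic energy between the minima at the two ends of the path at B3LYP-D3(BJ)/def2-SVP in the gas phase.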